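Which bonds change in the step drawn here, and between which atoms?

In the reactant `FC(F)(F)c1cccc(/[CH:1]=[CH:5]/[CH2:2][N:4]=[N+:3]=[N-:8])c1`, the azide group sits on the methylene carbon C2 through N4, a benzene ring sits on C1, and C5 stands between these two carbons. In the product `FC(F)(F)c1cccc([C@@H:1]([N:8]=[N+:3]=[N-:4])[CH:5]=[CH2:2])c1`, C1 carries the benzene ring, one hydrogen, C5 and the azide group, now attached through N8, while C2 is a terminal methylene carbon.

As drawn, from left to right, this step is a [3,3]-sigmatropic shift of an allylic azide (Winstein rearrangement).

The two molecules are isomers. The reactant has a chain of three carbons, with C1-C5 drawn as a trans double bond and one hydrogen on each of C1 and C5. The benzene ring carries a trifluoromethyl group meta to C1. The azide group is a chain of three nitrogens: in the reactant, N4 is bound to carbon, N3 bears a formal positive charge, and the terminal N8 bears a formal negative charge. In the product, N8 is bound to carbon, N3 bears the formal positive charge, and the terminal N4 bears the formal negative charge. Six atoms make up the reacting chain: C1, C5, C2, N4, N3 and N8. N8-C1 is the new bond on the product side, and N4-C2 is gone. C1-C5 drops to a single bond, and C2-C5 rises to a double bond. C1 bears four different groups in the product and is drawn as a stereocentre with one configuration.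

Reaction energies are differences between the reactant and the product, each at its lowest located minimum; electronic energies in the gas phase are used throughout; both levels are run on one set of geometries, from B3LYP-D3(BJ)/def2-SVP. This step's reaction energy is 4.2 kcal/mol at B3LYP-D3(BJ)/def2-SVP and 2.3 kcal/mol at ωB97M-V/def2-TZVP, a shift of -1.9 kcal/mol. In this class, with 108 steps counted, the shift has its median at -1.6 kcal/mol; -2.5 kcal/mol to -0.5 kcal/mol holds eight of ten; this step is among those counted and lies inside that span. With a further step of this class in hand, the class's rule gives its reaction energy at ωB97M-V/def2-TZVP as the one at B3LYP-D3(BJ)/def2-SVP less 1.6 kcal/mol; the margin is 1.1 kcal/mol, that span's farthest reach from its median; the margin tells how well the one level can stand in for the other in this class, not how accurate either is. On this step: 4.2 kcal/mol less 1.6 kcal/mol gives 2.6 kcal/mol, where ωB97M-V/def2-TZVP gives 2.3 kcal/mol; 0.3 kcal/mol apart, inside the margin.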